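Let us begin at the board with the ylide `C[N+:6](=[CH2:1])[CH2-:7]` and the alkyne `C[C:5]#[C:4]C(F)F`. The two carbon ends of the ylide, C1 and C7, are both joined to N6, and N6 carries a methyl group. On the alkyne, C5 bears a methyl group and C4 bears a difluoromethyl group. We draw the whole step as `C[N+:6](=[CH2:1])[CH2-:7].C[C:5]#[C:4]C(F)F>>C[N:6]1[CH2:1][C:5](C)=[C:4](C(F)F)[CH2:7]1`. Two bonds form, C1-C5 and C7-C4, so a five-membered ring closes around N6. C1-N6 drops to a single bond, and C5-C4, drawn triple in the alkyne, is drawn double in the ring.

Now we make one change. In the hydrogen member C1 carries two hydrogens; in the vinyl member, `C=C/[CH:1]=[N+:6](\C)[CH2-:7]`, a vinyl group takes the place of one of them. That group sits directly on an atom that gains a bond.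

The forecaster reasoned that the vinyl group would conjugate with the ylide and lower the energy of the reactant complex. It reasoned that C1 would be on its way to a saturated ring carbon at the transition state. The forecaster expected that conjugation to be largely lost there. The forecaster concluded that the hydrogen member would have the lower barrier, and it guessed a size for the gap.

Unless something else is named, barriers are counted from the complex of the two partners and given in electronic energy, in the gas phase, at ωB97M-V/def2-TZVP//B3LYP-D3(BJ)/def2-SVP. The blind forecast that the hydrogen member would have the lower barrier holds: the barrier in electronic energy above the complex of the two partners at ωB97M-V/def2-TZVP//B3LYP-D3(BJ)/def2-SVP in the gas phase for the vinyl member, 4.9 kcal/mol, is higher than that for the hydrogen member, 3.1 kcal/mol. On the size of the gap, the blind forecast of 3.0 kcal/mol for the gap by which the hydrogen member would lie below the other, both barriers taken in electronic energy above the complex of the two partners at ωB97M-V/def2-TZVP//B3LYP-D3(BJ)/def2-SVP in the gas phase, came out 1.2 kcal/mol too large, which counts as a hit. Going from hydrogen to vinyl on C1, the barrier in electronic energy above the complex of the two partners at ωB97M-V/def2-TZVP//B3LYP-D3(BJ)/def2-SVP in the gas phase of the vinyl member lies 1.8 kcal/mol above that of the hydrogen member.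

Now we walk up to the two transition states and take the bonds one at a time. By bond order is meant the Wiberg bond order in the IAO basis, at B3LYP-D3(BJ)/def2-SVP. The transition state is early in both members. The vinyl group stands on C1. We look at C1-C5 and at the mean share of the two new bonds. The two members are about the same in the mean share of their change in bond order that the two forming bonds have made and the share of its change in bond order that C1-C5 has made, all at the transition state. Then comes C7-C4, at the other carbon end of the ylide. The share of its change in bond order that C7-C4 has made at the transition state of the hydrogen member, 15%, is smaller than that at the transition state of the vinyl member, 21%. At the transition state of the hydrogen member, C1-C5 and C7-C4 are about equally far along. We ask next how evenly the two new bonds change. The synchronicity at the transition state of the vinyl member, 0.86, is smaller than that at the transition state of the hydrogen member, 0.96.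

Turning to the ring products, the reaction energy in electronic energy between the minima at the two ends of the path at ωB97M-V/def2-TZVP//B3LYP-D3(BJ)/def2-SVP in the gas phase for the vinyl member, -76.1 kcal/mol, is higher than that for the hydrogen member, -83.2 kcal/mol. One more pair of barriers closes the board. The hydrogen member shows a barrier for the hydrogen member of 2.6 kcal/mol in electronic energy above the complex of the two partners at B3LYP-D3(BJ)/def2-SVP in the gas phase. The vinyl member comes to a barrier for the vinyl member of 4.9 kcal/mol in electronic energy above the complex of the two partners at B3LYP-D3(BJ)/def2-SVP in the gas phase.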